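In `C[C:8]1=[C:4](c2ccccc2)[N:3](C)[C:1](=[O:9])[C:2]1=O>>C[C:8](/[C:4](c1ccccc1)=[N:3]/C)=[C:2]=O.[C-:1]#[O+:9]`, the reactant is a ring of five atoms: C1, C2, N3, C4 and C8. N3 carries a methyl group, C4 a phenyl group and C8 a second methyl group. C1 and C2 are neighbouring carbonyl carbons, and the oxygen on C1 is O9. C1 is bonded to three atoms: N3, C2 and O9. As drawn, the ring holds a double bond between C4 and C8, and N3 links that unit to the carbonyl carbon C1, as in an amide.

Two molecules stand to the right of the arrow, and one of them consists of C1 and O9 alone: carbon monoxide. C1 parts from both of its ring neighbours, so N3-C1 breaks and C1-C2 breaks. No bond forms between atoms that were apart in the reactant, and every remaining change is a change of bond order. The ring is gone, and an open chain remains that runs through N3, C4, C8 and C2, with each substituent still on its original atom.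

The chain ends have each lost a bond to C1, and the drawn product redistributes its double bonds. N3-C4 rises to a double bond, which gives an imine nitrogen bearing the methyl group. C8-C4 drops to a single bond. C2-C8 rises to a double bond, and C2 keeps its oxygen, so C2 is double-bonded on both sides, as in a ketene. In the small fragment, C1-O9 rises to a triple bond, drawn with a formal negative charge on C1 and a formal positive charge on O9. One ring thus gives two molecules in this step, and the open question is the height of its saddle point.

Each number in a solvent rests on single points at the gas-phase geometries, in electronic energy at B3LYP-D3(BJ)/def2-SVP, and is set against the gas phase; the barrier is counted from the minimum at the reactant end of the path; up to 0.5 kcal/mol counts as about the same. For this ring fragmentation the calculation finds a barrier of 50.7 kcal/mol in the gas phase. For acetonitrile, the conductor-like model raises the barrier by 5.0 kcal/mol; SMD raises it by 6.6 kcal/mol. For toluene, the conductor-like model raises the barrier by 2.6 kcal/mol; SMD raises it by 4.5 kcal/mol. Of the two solvents in the conductor-like model, acetonitrile gives the higher barrier, by 2.4 kcal/mol. By charge is meant the IAO charge. The labelled atoms are, as drawn, the ring atoms C1, C2, N3, C4 and C8 and the oxygen O9 on C1: N3-C1 and C1-C2 break, N3-C4 and C2-C8 rise to double bonds, C1-O9 rises to a triple bond, and C8-C4 drops to a single bond. The labelled atoms bear about as much charge, whatever its sign, at the transition state as at the reactant end of the path. Take 100 steps computed alike whose labelled atoms bear about as much charge, signs aside, at the transition state: acetonitrile in the conductor-like model lowers the barrier in 46 of them, leaves it about the same in 36 and raises it in 18; this step is among the 18 with the higher barrier; in SMD acetonitrile raises this step's barrier.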